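Let me see what I have. The two partners are `C[C:10](=[O:8])[CH:4]=[C:1]=[O:9]` and `[CH:7]#[C:2]SC`. I begin with the ketene partner. C10 bears a methyl group and a carbonyl oxygen, O8. C10 is joined to C4, a carbon with one hydrogen on it. C4 is double-bonded to C1, and C1 is double-bonded to O9, so C1 is the central carbon of a ketene. That gives me a chain of four atoms: O8, C10, C4, C1. An oxygen stands at one end of it and the ketene carbon at the other.

Now the alkyne. A triple bond joins C2 and C7. C2 carries the methylthio group, with the sulfur sitting directly on that carbon. C7 carries one hydrogen, so it is the terminal end of the alkyne.

Now the right-hand side. The product `CS[c:2]1[cH:7][o:8][c:10](C)[cH:4][c:1]1=[O:9]` holds a six-membered ring. Walking round it, I pass O8, C10, C4, C1, C2 and C7. The methyl group stays on C10, the methylthio group stays on C2, and O9 stays on C1 as the ring carbonyl. Two bonds form: O8-C7 and C1-C2. Nothing breaks. Four further bonds only change their order: C10-C4, O8-C10, C4-C1 and C7-C2.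

The step drawn here, read from left to right, is a [4+2] cycloaddition of an alpha-oxoketene with an alkyne to a 4H-pyran-4-one.

I put no number down yet. The forecaster reasoned from these drawings alone. The forecaster reasoned that the sulfur on C2 would donate its lone pair and let C2 carry positive charge. It reasoned that O8 would attack C7 and that the ketene fragment would take up the negative charge. The forecaster expected C1-C2 to close only later, once the carbon ends had come together. The path should then run in two stages through one saddle, with the oxygen-carbon bond leading and the carbon-carbon bond trailing. The forecaster argued that the transition state should be central. It reasoned that partial charge separation and the need to bend two linear units would place it there. The forecaster reasoned that the ketene would be a reactive partner and that an alkyne would be a poorer one than an alkene; it reasoned that the barrier should sit between these two pulls.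

Now I turn to the calculation. Energies are given in electronic energy at B3LYP-D3(BJ)/def2-SVP in the gas phase, unless something else is named, and a barrier is counted from the complex of the two partners. By bond order is meant the Wiberg bond order in the IAO basis.

I follow the path from the reactant end. Two gaps are worth watching: O8-C7 and C1-C2. 1% into the stretch of the path in which the bonds change, the electronic energy at B3LYP-D3(BJ)/def2-SVP in the gas phase stands at 15.6 kcal/mol above the complex of the two partners; O8-C7 is 2.35 Å long (bond order 0.07), C1-C2 is 2.64 Å long (0.06).

I go on to the top of the climb. Where does the saddle lie? The transition state comes at 31% of the stretch of the path in which the bonds change. The blind forecast that the transition state would be central does not hold: judged by how far the bond changes have come, the transition state is early.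

What do the two gaps measure at that spot? 31% into the stretch of the path in which the bonds change, the electronic energy at B3LYP-D3(BJ)/def2-SVP in the gas phase stands at 20.4 kcal/mol above the complex of the two partners; O8-C7 is 2.14 Å long (bond order 0.21), C1-C2 is 2.28 Å long (0.23).

I want the height next. In the calculation, the saddle stands at a barrier of 20.4 kcal/mol in electronic energy above the complex of the two partners at B3LYP-D3(BJ)/def2-SVP in the gas phase. Beside it comes a barrier of 26.5 kcal/mol in electronic energy above the complex of the two partners at ωB97M-V/def2-TZVP//B3LYP-D3(BJ)/def2-SVP in the gas phase. The blind forecast of 22.0 kcal/mol for the barrier in electronic energy above the complex of the two partners at B3LYP-D3(BJ)/def2-SVP in the gas phase lies 1.6 kcal/mol over the calculated value and counts as a hit.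

Do the two new bonds change together or one after the other? I take the saddle, then the midpoints of the two changes. At the transition state, C1-C2 and O8-C7 are about equally far along. O8-C7 reaches half of its change at 56% of the stretch of the path in which the bonds change, and C1-C2 reaches half of its change at 53% of that stretch. The blind forecast that O8-C7 would change before C1-C2 along the path stays open: the calculation does not settle it.

That leaves the shape of the path. The forecast that the path would run in two stages does not hold: the path runs in one stage.

Past the saddle I look at the same two bonds once more. 97% into the stretch of the path in which the bonds change, the electronic energy at B3LYP-D3(BJ)/def2-SVP in the gas phase stands at 37.8 kcal/mol below the complex of the two partners; O8-C7 is 1.48 Å long (bond order 0.98), C1-C2 is 1.57 Å long (0.97).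

At 97% of that stretch the path is not yet at its end: the energy there lies 20.3 kcal/mol above the minimum at the product end of the path. The calculation gives a reaction energy of -58.1 kcal/mol in electronic energy between the minima at the two ends of the path at B3LYP-D3(BJ)/def2-SVP in the gas phase.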